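The problem as it is set. Given the step `CC(C[CH2:8][CH2:4][NH2:1])=[C:3]=[NH:2]>>CC1=[C:3]([NH2:2])[CH2:8]C1.[NH:1]=[CH2:4]`, how high is the barrier, and how long are the four forming and breaking bonds at the transition state? On the convention: barriers are counted from the reactant as the data set optimised it on its own; unless something else is named they are given in electronic energy, in the gas phase, at B3LYP-D3/TZVP. The energies are the RGD1 data set's own, at B3LYP-D3/TZVP; the set assigned the saddle point to this reaction with a trained classifier and reports no path followed from it at a DFT level; bond orders and charges are ours, at B3LYP-D3(BJ)/def2-SVP on the data set's geometries.

I read the structures. The reactant `CC(=[C:3]=[NH:2])C[CH2:8][CH2:4][NH2:1]` is one open chain. It has an amine nitrogen N1 that bears H1, and a ketenimine unit made of C3 and N2. The products are a four-membered ring, `CC1=C(N)CC1`, and a small imine, `C=N`.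

Now the bonds. C8-C3 forms and closes the four-membered ring. N2-H1 forms. C4-C8 breaks, and that splits off C4 with N1. N1-H1 breaks. I count the reacting atoms: H1, N1, C4, C8, C3, N2. They make a ring of six atoms at the saddle point. I commit to that: one cyclic transfer of a hydrogen, with a carbon-carbon bond given up.

How high is the barrier? The forecaster reasoned that the carbon-carbon single bond to be given up is unactivated and unwilling. It reasoned that closing a four-membered ring would force an unfavourable, almost square shape on the transition state and would bend the ketenimine. The forecaster thought that the products would offer no thermodynamic help. It therefore expected a barrier above that of ordinary hydrogen-shift steps of this type.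

The calculation gives a barrier of 76.2 kcal/mol in electronic energy at B3LYP-D3/TZVP in the gas phase (above the reactant as the data set optimised it on its own). On that number: the blind forecast of 50.0 kcal/mol for the barrier in electronic energy at B3LYP-D3/TZVP in the gas phase (above the reactant as the data set optimised it on its own) came out 26.2 kcal/mol too low. For the two sides the calculation gives a reaction energy of 21.7 kcal/mol in electronic energy at B3LYP-D3/TZVP in the gas phase (between the molecules of the two sides, each as the data set optimised it on its own). For the way back it gives a reverse barrier of 54.5 kcal/mol in electronic energy at B3LYP-D3/TZVP in the gas phase (above the separate products, each as the data set optimised it on its own).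

Where does H1 sit? The forecaster reasoned that the two nitrogens should be alike in basicity once the ketenimine is bent. It expected H1 close to the middle between them, with both bonds stretched. It guessed the breaking bond to be slightly the longer of the two.

The calculation places the hydrogen with N1-H1 measuring 1.15 Å at the transition state and N2-H1 measuring 1.43 Å. On the forming bond: the forecast of 1.28 Å for N2-H1 came out 0.15 Å too short, which counts as a hit. On the breaking bond: the forecast of 1.32 Å for N1-H1 came out 0.17 Å too long.

Next the carbon skeleton. The saddle point shows C8-C3 measuring 2.05 Å and C4-C8 measuring 2.50 Å.

How far has each bond come? A word on the terms: charges are IAO charges and bond orders are Wiberg bond orders in the IAO basis, at B3LYP-D3(BJ)/def2-SVP on the data set's geometries. For the carbon-carbon pair: C4-C8 has made 71% of its change in bond order at the transition state, and C8-C3 has made 48% of its change in bond order. I set these two side by side: C4-C8 is further along than C8-C3 at the transition state. For the hydrogen pair: N1-H1 has made 36% of its change in bond order at the transition state, and N2-H1 has made 33% of its change in bond order. I note that N1-H1 and N2-H1 are about equally far along at the transition state. Against the cut in the chain: at the transition state, N1-H1 is less advanced than C4-C8. Over all four: the four forming and breaking bonds have made 47% of their change in bond order on average at the transition state, and the transition state is central.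

In short: a barrier of 76.2 kcal/mol in electronic energy at B3LYP-D3/TZVP in the gas phase (above the reactant as the data set optimised it on its own); C8-C3 at 2.05 Å and N2-H1 at 1.43 Å and C4-C8 at 2.50 Å and N1-H1 at 1.15 Å at the transition state.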